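The bonds that have to be made and broken all stand in one drawing on our board: `CC(C)C[CH2:7][CH2:5][Se@@:6](C)=[O:2]>>CC(C)C[CH:7]=[CH2:5].C[Se:6][OH:2]`. H7-O2 forms, H7-C7 breaks and C5-Se6 breaks, and C7-C5 rises to a double bond while Se6-O2 drops to a single bond. Let us read the left side slowly. Se6 carries a methyl group and O2, and it sits on the methylene carbon C5. Next along the chain comes C7, which bears H7. On the right, H7 has reached O2, Se6 has kept its methyl group and O2, and the carbon chain has left as an alkene. As drawn, from left to right, this step is a selenoxide syn elimination.

Now we have one saddle point on this path, and we want to talk about its barrier. Which number do we mean by that word? How does the number move when we change the kind of energy, and how does it move when we change the level?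

We start by fixing our terms: the level is ωB97M-V/def2-TZVP//B3LYP-D3(BJ)/def2-SVP in the gas phase and the energies are given in electronic energy, unless something else is named; a barrier is counted from the reactant at its lowest located minimum. Our starting figure for the step is a 26.4 kcal/mol barrier in electronic energy above the reactant at its lowest located minimum at ωB97M-V/def2-TZVP//B3LYP-D3(BJ)/def2-SVP in the gas phase.

Now we walk through the kinds of energy, one at a time. With the zero-point term included, the board reads a 22.7 kcal/mol barrier in electronic energy with zero-point energy above the reactant at its lowest located minimum at ωB97M-V/def2-TZVP//B3LYP-D3(BJ)/def2-SVP in the gas phase. The enthalpy of activation is the heat that has to go in at constant pressure to take the reactant up to the saddle point. For that quantity the calculation has a 22.5 kcal/mol barrier in enthalpy above the reactant at its lowest located minimum at ωB97M-V/def2-TZVP//B3LYP-D3(BJ)/def2-SVP in the gas phase.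

Free energy is our next column, and we begin it with all vibrations harmonic. Here we write a 23.2 kcal/mol barrier in free energy (harmonic, 1 atm) above the reactant at its lowest located minimum at ωB97M-V/def2-TZVP//B3LYP-D3(BJ)/def2-SVP in the gas phase. What happens when the low modes get their own treatment? That entry is a 22.9 kcal/mol barrier in free energy (low modes after Grimme, 1 atm) above the reactant at its lowest located minimum at ωB97M-V/def2-TZVP//B3LYP-D3(BJ)/def2-SVP in the gas phase. We then change the standard state, and the harmonic entry becomes a 23.2 kcal/mol barrier in free energy (harmonic, 1 M) above the reactant at its lowest located minimum at ωB97M-V/def2-TZVP//B3LYP-D3(BJ)/def2-SVP in the gas phase. Its partner with the treated low modes is a 22.9 kcal/mol barrier in free energy (low modes after Grimme, 1 M) above the reactant at its lowest located minimum at ωB97M-V/def2-TZVP//B3LYP-D3(BJ)/def2-SVP in the gas phase.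

Let us wipe that column and go back to bare electronic energy, this time with the same geometries at other levels. With the saddle point and the minima on both sides kept as optimised at B3LYP-D3(BJ)/def2-SVP, the barrier in electronic energy above the reactant at its lowest located minimum in the gas phase comes to 18.7 kcal/mol at B3LYP-D3(BJ)/def2-SVP, 20.6 kcal/mol at B3LYP/6-31G(d), 21.0 kcal/mol at B3LYP-D3(BJ)/6-31G(d), 27.1 kcal/mol at ωB97X-D/def2-TZVP and 26.4 kcal/mol at ωB97M-V/def2-TZVP. Each of these can also be read against the level of the geometry. For the first comparison, going from B3LYP-D3(BJ)/def2-SVP to B3LYP/6-31G(d)//B3LYP-D3(BJ)/def2-SVP, in electronic energy in the gas phase, raises the barrier, counted from the reactant at its lowest located minimum, by 1.9 kcal/mol. For the second, going from B3LYP-D3(BJ)/def2-SVP to B3LYP-D3(BJ)/6-31G(d)//B3LYP-D3(BJ)/def2-SVP, in electronic energy in the gas phase, raises the barrier, counted from the reactant at its lowest located minimum, by 2.3 kcal/mol. For the third, going from B3LYP-D3(BJ)/def2-SVP to ωB97X-D/def2-TZVP//B3LYP-D3(BJ)/def2-SVP, in electronic energy in the gas phase, raises the barrier, counted from the reactant at its lowest located minimum, by 8.4 kcal/mol.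

Where does the step lead, once the alkene has left?

The path ends with a -6.7 kcal/mol reaction energy in electronic energy between the minima at the two ends of the path at B3LYP-D3(BJ)/def2-SVP in the gas phase.

The calculation also has a -4.0 kcal/mol reaction energy in electronic energy between the minima at the two ends of the path at ωB97M-V/def2-TZVP//B3LYP-D3(BJ)/def2-SVP in the gas phase.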